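`C[c:8]1[n:6][cH:1][n:4](C)[c:5]1O`

Let us take this rearrangement apart, and you start with the bonds. One bond is made: C8-C1 forms. One bond is lost: N4-C1 breaks. Everything else in the drawing goes along with those two events.

Look at the reactant, `C[c:8]1[n:6][cH:1][n:4](C)[c:5]1O`. It is a ring of five atoms: C8, N6, C1, N4 and C5. C8 carries a methyl group, N4 carries a methyl group, and C5 carries the hydroxyl group. C1 sits between the two nitrogens, N6 and N4. Now look at the product, `C[C:8]1(/[C:5](O)=[N:4]/C)[N:6]=[CH:1]1`. What is left of the ring? C8, N6 and C1 make a ring of three atoms, closed by the new bond C8-C1. C5 and N4 now hang outside that small ring as a chain on C8, and C5 keeps its hydroxyl group. C1 has let go of N4 and holds on to N6 and C8. The atoms that take part in the exchange, C1, N4, C5 and C8, form a ring of four atoms at the transition state.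

So you have three questions to carry along the path. Where does the transition state lie? How high is it? And do the two bonds change as one event, or is there a sequence?

Before any number, two conventions. On energies, what follows is electronic energy at B3LYP-D3(BJ)/def2-SVP in the gas phase wherever nothing else is named, with each barrier counted from the minimum at the reactant end of the path. On the electronic quantities, the charges are IAO charges and the bond orders are of Wiberg's kind, in the IAO basis.

Walk from the reactant end and keep your eye on the gap between C8 and C1, across the ring, and on the link from C1 to N4. Where is the top of the path, and how do these two contacts stand there? The calculation places the summit here: 38% into the stretch of the path in which the bonds change, the electronic energy at B3LYP-D3(BJ)/def2-SVP in the gas phase stands at 99.8 kcal/mol above the minimum at the reactant end of the path; C8-C1 is 1.72 Å long (bond order 0.49), N4-C1 is 1.57 Å long (0.78). For the height of the climb, then, the calculation gives a barrier of 99.8 kcal/mol in electronic energy above the minimum at the reactant end of the path at B3LYP-D3(BJ)/def2-SVP in the gas phase. On the same geometries the second method gives a barrier of 94.4 kcal/mol in electronic energy above the minimum at the reactant end of the path at ωB97M-V/def2-TZVP//B3LYP-D3(BJ)/def2-SVP in the gas phase.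

What about the sequence? As the calculation follows the two bonds, along the path C8-C1 changes before N4-C1. Is there a resting place in between? On that point, the path runs in two stages through a single transition state, with no minimum between them.

Now go on to the product end of the stretch. Look at the small ring of C8, N6 and C1, and at the distance that has opened between C1 and N4. There the calculation finds the following state of the molecule: 99% into the stretch of the path in which the bonds change, the electronic energy at B3LYP-D3(BJ)/def2-SVP in the gas phase stands at 79.0 kcal/mol above the minimum at the reactant end of the path; C8-C1 is 1.47 Å long (bond order 0.93), N4-C1 is 2.36 Å long (0.09).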